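What sits on and next to the reacting atoms? In the nitrone `CC[N+:9](=[CH2:8])[O-:5]`, N9 bears an ethyl group and a formal positive charge. C8 is a methylene end, double-bonded to N9, and O5 bears a formal negative charge. In the alkyne `COC(=O)C[C:6]#[CH:4]`, C4 is the end of the triple bond and bears one hydrogen. C6, the other alkyne carbon, bears a methylene group, and that methylene group bears a methyl ester group. The product side is a single molecule, `CC[N:9]1[CH2:8][CH:4]=[C:6](CC(=O)OC)[O:5]1`.

As drawn, from left to right, this step is a 1,3-dipolar cycloaddition of a nitrone to an alkyne.

Which bonds are new on the product side? There are two: C8-C4 forms between the methylene end of the nitrone and the hydrogen-bearing alkyne carbon, and O5-C6 forms between the nitrone oxygen and the alkyne carbon with the side chain. These two bonds close a five-membered ring of N9, C8, C4, C6 and O5.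

Which bonds are gone? The double bond C8-N9 drops to a single bond, and the triple bond C4-C6 drops to a double bond, now inside the ring.

What does the product look like around its ring? C8 is a ring methylene group, and C4 bears one hydrogen. The side chain with the ester stands on C6, right beside O5, and the ethyl group stands on N9. The product bears no formal charges.

Each reaction energy is taken between the separate, relaxed molecules of the two sides; one set of geometries, optimised at B3LYP-D3(BJ)/def2-SVP, serves both levels; all energies are electronic energies in the gas phase.

For this step the calculation gives a reaction energy of -51.5 kcal/mol at M06-2X/def2-TZVP and of -54.2 kcal/mol at ωB97M-V/def2-TZVP, a shift of -2.7 kcal/mol.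

For this class (416 counted steps), the same change of level shifts the reaction energy by -2.8 kcal/mol in the median, by -3.7 kcal/mol to -1.9 kcal/mol in eight of ten; this step is among those counted and lies inside that span.

For a further step of this class, take 2.8 kcal/mol off its reaction energy at M06-2X/def2-TZVP to estimate the one at ωB97M-V/def2-TZVP, usually to within 0.9 kcal/mol, as far as that span reaches from the median; such a margin covers the move from one level to the other and says nothing of the error left at the second.

Applied to this step, the rule turns -51.5 kcal/mol into -54.3 kcal/mol (less 2.8 kcal/mol); the calculation at ωB97M-V/def2-TZVP has -54.2 kcal/mol; 0.1 kcal/mol apart, inside the margin.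

How often such an estimate holds was counted on some computed cases of the class; for further cases it may hold less often.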